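`N#CC[C:4]#[N+:8][S-:9].COC(=O)[C:7](SC)=[CH2:5]`

Reading the drawings first. The alkene partner `[CH2:5]=[C:7](SC)C(=O)OC` is the same in both members: C5 is a bare methylene end, and C7 carries the ester group and a methylthio group. The other partner is a chain of C4, N8 and S9, with a triple bond drawn between C4 and N8, a positive charge on N8 and a negative one on S9. The one change sits on C4: a cyanomethyl group in `N#CC[C:4]#[N+:8][S-:9]`, a methyl group in `C[C:4]#[N+:8][S-:9]`. C4 is itself a reacting atom, and it gets the new bond to C5. The cyano group is kept off C4 by one methylene. S9 closes onto C7, C4-N8 drops to a double bond, and C5-C7 drops to a single bond. The product is a five-membered ring with the ester group and the methylthio group on one ring carbon.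

What should the group on C4 do? The forecaster reasoned that the dipole couples to the electron-poor alkene through its own occupied frontier orbital. A methyl group should push electron density toward C4 as a mild donor and tighten that match. The cyano group was thought to pull electron density through the methylene and leave the dipole carbon poorer. The forecaster expected the spacer to attenuate that pull. It concluded that the methyl member would have the lower barrier, with the gap of a remote inductive effect.

The level is ωB97M-V/def2-TZVP//B3LYP-D3(BJ)/def2-SVP in the gas phase and the energies are given in electronic energy, unless something else is named; a barrier is counted from the separated molecules. On the direction of the effect, the blind forecast that the methyl member would have the lower barrier does not hold: the barrier in electronic energy above the separated molecules at ωB97M-V/def2-TZVP//B3LYP-D3(BJ)/def2-SVP in the gas phase for the methyl member, 4.9 kcal/mol, is higher than that for the cyanomethyl member, 1.8 kcal/mol. The blind forecast of 1.5 kcal/mol for the gap by which the methyl member would lie below the other, both barriers taken in electronic energy above the separated molecules at ωB97M-V/def2-TZVP//B3LYP-D3(BJ)/def2-SVP in the gas phase, came out 4.6 kcal/mol too large. Going from cyanomethyl to methyl on C4, the barrier in electronic energy above the separated molecules at ωB97M-V/def2-TZVP//B3LYP-D3(BJ)/def2-SVP in the gas phase of the methyl member lies 3.1 kcal/mol above that of the cyanomethyl member.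

Now the transition states, and what separates the two members there. Bond orders are Wiberg bond orders in the IAO basis and charges are IAO charges, at B3LYP-D3(BJ)/def2-SVP. For the atom that carries the group, the charge on C4 at the transition state of the cyanomethyl member, 0.11 e, is more negative than that at the transition state of the methyl member, 0.14 e. How far have the new bonds come, how evenly, and what sits on the other reacting atoms? Across those questions, the two members are about the same in the mean share of their change in bond order that the two forming bonds have made, the charge on S9, the charge on C5, the charge on C7 and the synchronicity, all at the transition state. As for the place of the saddle point on the path, the transition state is early in both members.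

The step ends in the closed ring, and for that end point the reaction energy in electronic energy between the separate, relaxed molecules of the two sides at ωB97M-V/def2-TZVP//B3LYP-D3(BJ)/def2-SVP in the gas phase for the cyanomethyl member, -58.5 kcal/mol, is lower than that for the methyl member, -50.7 kcal/mol. Going back to the barriers once, with the level used for the geometries, the barrier in electronic energy above the separated molecules at B3LYP-D3(BJ)/def2-SVP in the gas phase for the cyanomethyl member, -5.5 kcal/mol, is lower than that for the methyl member, -2.5 kcal/mol.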